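Start with the groups on and next to the reacting atoms in `C[S:7][O:8][C@@H:2](c1ccc(Br)cc1)[C:1]#[CH:5]>>C[S@@:7]([CH:5]=[C:1]=[CH:2]c1ccc(Br)cc1)=[O:8]`. The step drawn here, read from left to right, is a [2,3]-sigmatropic rearrangement of a propargylic sulfenate to an allenyl sulfoxide. In the reactant, C2 is a stereocentre carrying one hydrogen, a para-bromophenyl ring, the oxygen O8 and the alkyne carbon C1. The alkyne ends at C5, which bears one hydrogen. O8 links C2 to the sulfur S7, and S7 bears a methyl group. The atoms C5, C1, C2, O8 and S7 make up an open chain, and the new bond C5-S7 joins its two ends while C2-O8 breaks. C1-C2 rises to a double bond, O8-S7 rises to a double bond, and the triple bond C5-C1 becomes a double bond. At the saddle point, these five reacting atoms form a ring. In the product, C1 is the middle carbon of an allene, with C5 bearing hydrogen and sulfur and C2 bearing hydrogen and the aryl ring. S7 is a stereocentre bearing the methyl group, C5 and a double-bonded oxygen. Electronic energies in the gas phase, barriers from the reactant at its lowest located minimum; both levels on geometries from B3LYP-D3(BJ)/def2-SVP. This step's barrier reads 18.2 kcal/mol at B3LYP-D3(BJ)/def2-SVP and 12.2 kcal/mol at B3LYP-D3(BJ)/def2-TZVP, a move by -6.0 kcal/mol. Its class, 138 steps computed alike, has a median of -5.2 kcal/mol for that change, with eight of ten from -6.1 kcal/mol to -4.3 kcal/mol: this step lies inside that span. Take what B3LYP-D3(BJ)/def2-SVP gives for the barrier of a next step computed alike, add the class's median, and the result estimates the B3LYP-D3(BJ)/def2-TZVP barrier within an allowance of 0.9 kcal/mol: the sum lay that near in eight of ten or more of the steps counted. With no median added, this step's two barriers, 18.2 kcal/mol and 12.2 kcal/mol, are 6.0 kcal/mol apart; counting the median in, the sum is 13.0 kcal/mol, the distance 0.8 kcal/mol: within the allowance. This step is itself among the 138 steps counted.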